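`O=C1CC[N+:9](=[CH2:2])[N-:3]1.Fc1c(F)c(F)c([C:7]#[CH:6])c(F)c1F`

Look at the dipole first: the ring nitrogen N9 carries the methylene carbon C2, and its neighbour N3, the negative nitrogen, is bonded to the ring carbonyl. On the alkyne, C7 bears the pentafluorophenyl ring and C6 bears only a hydrogen. Here is the step: `O=C1CC[N+:9](=[CH2:2])[N-:3]1.Fc1c(F)c(F)c([C:7]#[CH:6])c(F)c1F>>O=C1CC[N:9]2[CH2:2][C:7](c3c(F)c(F)c(F)c(F)c3F)=[CH:6][N:3]12`. The step drawn here, read from left to right, is a 1,3-dipolar cycloaddition of an azomethine imine to an alkyne. Two bonds form, C2-C7 and N3-C6, while C2-N9 drops to a single bond and the triple bond C7-C6 ends as a double bond.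

The forecaster reasoned that the pentafluorophenyl ring would make the alkyne an electron-poor acceptor. The forecaster assumed that the dipole would pay little to reach the saddle point. It judged that the rigid linear alkyne and the electronic match should keep the barrier below that of an unactivated alkyne. The forecaster reasoned that two strong sigma bonds would be gained for one alkyne pi bond and the pi system of the dipole. It expected the charge separation of the dipole to vanish and the product to keep a conjugated double bond. It expected a strongly downhill step.

Now for the height of the climb. Unless the sentence names something else, read every energy as electronic energy at ωB97M-V/def2-TZVP on geometries from B3LYP-D3(BJ)/def2-SVP in the gas phase and every barrier as measured from the separated molecules. The climb comes to a barrier of 7.5 kcal/mol at ωB97M-V/def2-TZVP//B3LYP-D3(BJ)/def2-SVP in the gas phase, in electronic energy, above the separated molecules. The blind forecast of 14.0 kcal/mol for the barrier in electronic energy above the separated molecules at ωB97M-V/def2-TZVP//B3LYP-D3(BJ)/def2-SVP in the gas phase proved 6.5 kcal/mol too high.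

That is the bare figure, and a synthetic chemist wants the others beside it. Next comes a barrier of 8.7 kcal/mol at ωB97M-V/def2-TZVP//B3LYP-D3(BJ)/def2-SVP in the gas phase, in electronic energy with zero-point energy, above the separated molecules. The step after that brings a barrier of 8.3 kcal/mol at ωB97M-V/def2-TZVP//B3LYP-D3(BJ)/def2-SVP in the gas phase, in enthalpy, above the separated molecules.

The free energy of activation is the free-energy gap between the starting point and the saddle point, the quantity that goes into the rate of a step. The harmonic treatment yields a barrier of 21.3 kcal/mol at ωB97M-V/def2-TZVP//B3LYP-D3(BJ)/def2-SVP in the gas phase, in free energy (harmonic, 1 atm), above the separated molecules. Handling the low modes differently brings a barrier of 22.4 kcal/mol at ωB97M-V/def2-TZVP//B3LYP-D3(BJ)/def2-SVP in the gas phase, in free energy (low modes after Grimme, 1 atm), above the separated molecules. Changing the standard state gives a barrier of 19.5 kcal/mol at ωB97M-V/def2-TZVP//B3LYP-D3(BJ)/def2-SVP in the gas phase, in free energy (harmonic, 1 M), above the separated molecules. Making both changes gives a barrier of 20.5 kcal/mol at ωB97M-V/def2-TZVP//B3LYP-D3(BJ)/def2-SVP in the gas phase, in free energy (low modes after Grimme, 1 M), above the separated molecules.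

All of those figures start from the two molecules apart. The two partners also form a complex at the reactant end of the path, and the count can start there. From that minimum the calculation has a barrier of 14.8 kcal/mol at ωB97M-V/def2-TZVP//B3LYP-D3(BJ)/def2-SVP in the gas phase, in electronic energy, above the complex of the two partners. The free-energy count from the same point stands at a barrier of 18.3 kcal/mol at ωB97M-V/def2-TZVP//B3LYP-D3(BJ)/def2-SVP in the gas phase, in free energy (harmonic, 1 M), above the complex of the two partners.

How far apart do the two zeros lie? Counted from the complex of the two partners the barrier in electronic energy at B3LYP-D3(BJ)/def2-SVP in the gas phase is 9.3 kcal/mol higher than counted from the separated molecules. Keep basis-set superposition in mind: with a double-zeta basis, partners that sit close use each other's basis functions, so the complex and the saddle point both come out a few kcal/mol too low relative to the separated molecules.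

Now to where the step leads. The step has a reaction energy of -53.5 kcal/mol at ωB97M-V/def2-TZVP//B3LYP-D3(BJ)/def2-SVP in the gas phase, in electronic energy, between the minima at the two ends of the path. The full count shows a reaction energy of -60.8 kcal/mol at ωB97M-V/def2-TZVP//B3LYP-D3(BJ)/def2-SVP in the gas phase, in electronic energy, between the separate, relaxed molecules of the two sides. The blind forecast of -55.0 kcal/mol for the reaction energy in electronic energy between the separate, relaxed molecules of the two sides at ωB97M-V/def2-TZVP//B3LYP-D3(BJ)/def2-SVP in the gas phase proved 5.8 kcal/mol too high.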